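`O=[C:2]1[CH:3]=[CH:7][C@:1]1(F)c1ccncc1`

C1 is the busy carbon here: it carries a fluorine and a pyridine ring, and the pyridine is joined through the carbon opposite its nitrogen. C1 bears no hydrogen. On one side of it stands C2, the carbonyl carbon, which bears the ketone oxygen. On the other side stands C7, an alkene carbon with one hydrogen. C3, the second alkene carbon, also has one hydrogen and links C7 to C2. So the starting material `O=[C:2]1[CH:3]=[CH:7][C@:1]1(F)c1ccncc1` is a ketone built on a four-membered carbon ring, and that ring holds one carbon-carbon double bond. C1 is a stereocentre as drawn: its four neighbours are C2, C7, the fluorine and the pyridine ring.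

Atom by atom, the change is `O=[C:2]1[CH:3]=[CH:7][C@:1]1(F)c1ccncc1>>O=[C:2]=[CH:3]/[CH:7]=[C:1](/F)c1ccncc1`. The ring bond C2-C1 breaks. C2-C3 rises to a double bond, C7-C1 rises to a double bond, and C3-C7 drops to a single bond. Nothing else in the molecule changes its connections, and no two atoms that started apart end up bonded.

The product `O=[C:2]=[CH:3]/[CH:7]=[C:1](/F)c1ccncc1` is an open chain of four carbons with a ketene at one end, made up of the oxygen, C2 and C3. C3 and C7 each still carry their one hydrogen. C1 now stands at the opposite end of the chain as an alkene carbon, and it still holds both the fluorine and the pyridine ring, so the stereocentre is gone. As drawn, the fluorine is trans to C3 across the alkene at C1, and the pyridine ring is cis to C3.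

For this reaction's class there is a card, counted over 59 reactions that we computed ourselves; as drawn, each is an electrocyclic ring opening of a cyclobutenone to a vinylketene, and each has a path that joins its two ends; all of them have an aryl or hetaryl group as their varied group. Energies are electronic energies at ωB97M-V/def2-TZVP//B3LYP-D3(BJ)/def2-SVP in the gas phase; a barrier counts from the minimum at the reactant end of the path. The card's barriers have a median of 29.2 kcal/mol; eight of ten lie between 24.1 kcal/mol and 37.2 kcal/mol. As an estimate for a member left out, the median of the others has a mean absolute error of 4.5 kcal/mol; for 20% of the members it lies within two kcal/mol. Left out in its turn, this reaction is given 29.2 kcal/mol. Calculated, the barrier is 25.9 kcal/mol. Among the card's barriers this one lies inside the span that holds eight of ten. The estimate is 3.3 kcal/mol too high; this miss is smaller than the card's mean error, 4.5 kcal/mol. At the saddle point, C2-C1: between 2.11 Å and 2.17 Å in eight of ten of the card's reactions, 2.13 Å by the card's estimate, 2.13 Å in the calculation. As judged by how far its bonds have changed, the saddle point is late.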